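Let us start with what you can read straight off the drawing. The reactant is `C[C:8](C)([CH:2]=O)[CH2:7][CH:3]=O`. C8 is a quaternary carbon: it carries two methyl groups, the aldehyde carbon C2 and the methylene carbon C7. C7 in turn carries the other aldehyde carbon, C3. So you have two formyl groups, one sitting directly on C8 and one sitting one carbon further out, on C7.

Now look at the products, `C[C:8](C)=[CH2:7]` and `O=[CH:3][CH:2]=O`. What must happen to get there? The two aldehyde carbons end up joined to each other, so C2-C3 forms. Each of them has to let go of the carbon skeleton: C8-C2 breaks, and C7-C3 breaks. The bond that stays between the two abandoned carbons, C8-C7, rises to a double bond. Count the reacting atoms: C2, C3, C7 and C8. In the transition state they form a ring of four atoms.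

That leaves you with questions that the drawing alone cannot settle. Do the two breaking bonds go at one time, or one after the other? Where along the path does the top of the barrier sit? And how high is it?

Two conventions, so that you know what you are reading. On bonding, by bond order is meant the Wiberg bond order in the IAO basis. On energies, what follows is electronic energy at B3LYP-D3(BJ)/def2-SVP in the gas phase wherever nothing else is named, with each barrier counted from the minimum at the reactant end of the path.

Let us walk the path from the reactant end. Keep your eye on three things: the distance between the two aldehyde carbons, and the two bonds that tie them to the skeleton. In the calculation, at 2% of the stretch of the path in which the bonds change the electronic energy at B3LYP-D3(BJ)/def2-SVP in the gas phase is 22.0 kcal/mol above the minimum at the reactant end of the path, with C2-C3 at 2.35 Å (bond order 0.05), C8-C2 at 1.71 Å (0.85), C7-C3 at 1.50 Å (0.99).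

What do you look at next? The same three bonds, but now at the other end of the stretch, where the alkene and the dialdehyde are taking leave of each other. There, at 98% of that stretch the energy is 40.0 kcal/mol, with C2-C3 at 1.53 Å (bond order 0.93), C8-C2 at 2.63 Å (0.02), C7-C3 at 2.25 Å (0.15).

Set the two sets of lengths and bond orders side by side for yourself; each bond tells its own story between those two ends.

Now the sequence. Do the two breaking bonds keep pace? The computed path says that along the path C7-C3 lags behind C8-C2. And how does the new bond stand relative to that same slow partner? Here along the path C2-C3 changes before C7-C3.

Is there a resting place somewhere in between? According to the computed profile, the path runs in one stage.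

Where is the summit? Following the energy over the stretch, the transition state comes at 56% of the stretch of the path in which the bonds change.

And what do the three bonds look like at that spot? At the summit, at the transition state, C8-C2 is further along than C7-C3.

That brings you to the question of height. The path itself has a barrier in electronic energy above the minimum at the reactant end of the path at B3LYP-D3(BJ)/def2-SVP in the gas phase that comes to 69.9 kcal/mol. A single-point energy on the same geometries yields a barrier in electronic energy above the minimum at the reactant end of the path at ωB97M-V/def2-TZVP//B3LYP-D3(BJ)/def2-SVP in the gas phase that comes to 74.6 kcal/mol.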